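We start with what is on the board, and we leave the numbers aside for now. Here is the reaction as drawn for the first path: `COC(=O)[C:4](S(C)(=O)=O)=[N+:2]=[N-:6].C1[CH:8]=[CH:3]1>>COC(=O)[C@@:4]1(S(C)(=O)=O)[N:2]=[N:6][C@@H:3]2C[C@H:8]12`. C4 carries two groups, an ester group and a methanesulfonyl group, and it is bound to N2, the middle atom of the diazo unit, with N6 at the terminus. The partner is `[CH:3]1=[CH:8]C1`, cyclopropene, in which C3 and C8 are the two ring carbons joined by the double bond and the third ring atom is a methylene carbon. C3 and C8 each carry one hydrogen, so all the substitution we can see sits on C4.

Two bonds form, C4-C8 and N6-C3, and they close a five-membered ring of C4, N2, N6, C3 and C8 that shares an edge with the three-membered ring. As drawn, C8-C3 drops to a single bond, and so does C4-N2. The same atoms link up on both paths, so where is the fork? Path 1 ends in `COC(=O)[C@@:4]1(S(C)(=O)=O)[N:2]=[N:6][C@@H:3]2C[C@@H:8]21` and path 2 ends in `COC(=O)[C@:4]1(S(C)(=O)=O)[N:2]=[N:6][C@@H:3]2C[C@@H:8]21`. The two drawings differ at one atom, C4, where the ester group and the methanesulfonyl group have changed places, while C3 and C8 are written alike.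

What should that one atom do to the barrier? The forecaster reasoned that the methylene bridge would mark one face of the new ring. It reasoned that a group on C4 facing the bridge would feel it already at the transition state. The forecaster judged that the flat ester group could turn its plane and slip past the bridge. The forecaster argued that the tetrahedral methanesulfonyl group could not flatten. The forecaster reasoned that path 1 would put the methanesulfonyl group on the bridge side and that path 2 would put the ester group there. The forecaster expected that path 2 would have the lower barrier. Here the level is ωB97M-V/def2-TZVP//B3LYP-D3(BJ)/def2-SVP in the gas phase, energies are told in electronic energy and a barrier is measured from the separated molecules, save where something else is named. On the barriers, the blind forecast that path 2 would have the lower barrier does not hold: the barrier in electronic energy above the separated molecules at ωB97M-V/def2-TZVP//B3LYP-D3(BJ)/def2-SVP in the gas phase on path 1, 12.8 kcal/mol, and that on path 2, 12.7 kcal/mol, are about the same.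

For the gap between them, the barrier in electronic energy above the separated molecules at ωB97M-V/def2-TZVP//B3LYP-D3(BJ)/def2-SVP in the gas phase of path 2 and that of path 1 lie 0.1 kcal/mol apart, which counts as about the same. Path 2 and path 1 lie too close to name a winner.

What do the two saddle points look like? On both paths the reacting atoms form a ring of five atoms, and on both the non-reacting carbonyl group on C4 is s-trans. To speak of how far a bond has come we need one convention: by bond order is meant the Wiberg bond order in the IAO basis, at B3LYP-D3(BJ)/def2-SVP. With that on the board, the transition state is early in both paths. For the two forming bonds, C4-C8 and N6-C3 are about equally far along at the transition state of path 1. We ask the same of the other path: N6-C3 and C4-C8 are about equally far along at the transition state of path 2. Setting the two saddle points next to each other, the two paths are about the same in the mean share of their change in bond order that the two forming bonds have made, the share of its change in bond order that C4-C8 has made, the share of its change in bond order that N6-C3 has made and the synchronicity, all at the transition state.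

Now we turn to the two products, the ends of the arrows we drew at the start. Between reactants and products, the reaction energy in electronic energy between the separate, relaxed molecules of the two sides at ωB97M-V/def2-TZVP//B3LYP-D3(BJ)/def2-SVP in the gas phase on path 1, -58.2 kcal/mol, and that on path 2, -58.9 kcal/mol, are about the same.

Before we put the pen down, one further pair of barriers goes on the board. The barrier in electronic energy above the separated molecules at B3LYP-D3(BJ)/def2-SVP in the gas phase on path 1, 6.4 kcal/mol, and that on path 2, 6.0 kcal/mol, are about the same.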